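Here is the step in front of me: `C[N+:6](=[CH2:2])[CH2-:1].CC(C)/[CH:3]=[CH:7]\C>>CC(C)[C@@H:3]1[CH2:1][N:6](C)[CH2:2][C@@H:7]1C`.

I need two new bonds: C2-C7 forms and C1-C3 forms. Two drawn double bonds change as well: C2-N6 drops to a single bond and C7-C3 drops to a single bond.

Now I read the partners one at a time. In `C[N+:6](=[CH2:2])[CH2-:1]`, N6 carries the positive charge and a methyl group. C2 is a methylene end, double-bonded to N6. C1 is the other methylene end, single-bonded to N6, and it carries the negative charge. The two charges cancel, so this molecule is neutral overall. In `CC(C)/[CH:3]=[CH:7]\C`, C3 and C7 share the double bond. C3 carries the isopropyl group and one hydrogen. C7 carries the methyl group and one hydrogen. So C1 has to reach C3, and C2 has to reach C7.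

Now the product, `CC(C)[C@@H:3]1[CH2:1][N:6](C)[CH2:2][C@@H:7]1C`. Its ring has five members: C1, N6, C2, C7 and C3. C1 links C3 to N6, and C2 links C7 to N6. N6 keeps its methyl group and carries no formal charge now. The isopropyl group stays on C3 and the methyl group stays on C7.

As drawn, from left to right, this step is a 1,3-dipolar cycloaddition of an azomethine ylide to an alkene.

The transition state on this path is endo. I fix my terms now. Unless something else is named, an energy here is an electronic energy at B3LYP-D3(BJ)/def2-SVP in the gas phase and a barrier is counted from the complex of the two partners. Bond orders are Wiberg bond orders in the IAO basis and charges are IAO charges.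

I look at the gaps C2-C7 and C1-C3. 1% of the way along the stretch of the path in which the bonds change, the electronic energy at B3LYP-D3(BJ)/def2-SVP in the gas phase lies 1.9 kcal/mol above the complex of the two partners; C2-C7 measures 2.86 Å (bond order 0.07), C1-C3 measures 2.96 Å (0.06).

Where does the transition state lie? The transition state lies at 37% of the stretch of the path in which the bonds change.

How high does it stand? The computed climb is a barrier of 5.3 kcal/mol at B3LYP-D3(BJ)/def2-SVP in the gas phase, in electronic energy, above the complex of the two partners. Next to it stands a barrier of 7.5 kcal/mol at ωB97M-V/def2-TZVP//B3LYP-D3(BJ)/def2-SVP in the gas phase, in electronic energy, above the complex of the two partners.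

Is this transition state early or late? Early or late is judged here by the bond orders: on average the two forming bonds have come 26% of their way at the transition state (early under 40%, late over 60%), which makes it early; the place on the way, in per cent of the stretch, is a second measure.

The path has a single stage.

I go on along the path and look at C2-C7 and C1-C3 again. 77% of the way along the stretch of the path in which the bonds change, the electronic energy at B3LYP-D3(BJ)/def2-SVP in the gas phase lies 19.8 kcal/mol below the complex of the two partners; C2-C7 measures 1.87 Å (bond order 0.83), C1-C3 measures 2.03 Å (0.78).

From the point at 77% of that stretch the energy has 41.9 kcal/mol yet to fall to the minimum at the product end of the path. The calculation gives a -61.7 kcal/mol reaction energy at B3LYP-D3(BJ)/def2-SVP in the gas phase, in electronic energy, between the minima at the two ends of the path.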